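Which bonds have to be made and broken in `CCC[C:9](=[C:3]=[O:5])[C:1](C)=[O:10].C1C[C:7](=[O:2])C1>>CCC[C:9]1=[C:1](C)[O:10][C:7]2(CCC2)[O:2][C:3]1=[O:5]`?

The step drawn here, read from left to right, is a [4+2] cycloaddition of an alpha-oxoketene with a carbonyl compound to a 1,3-dioxin-4-one. Two bonds form, O10-C7 and C3-O2, and no atom leaves its partner. C7-O2 drops to a single bond, as do O10-C1 and C9-C3, while C1-C9 rises to a double bond.

Now look at where these atoms sit. The alpha-oxoketene is `CCC[C:9](=[C:3]=[O:5])[C:1](C)=[O:10]`. In it, C9 is double-bonded to C3, and C3 is double-bonded to O5. C9 also carries a propyl chain and C1, the carbonyl carbon of an acetyl group, which bears a methyl group and O10. The carbonyl compound is cyclobutanone, `[O:2]=[C:7]1CCC1`, a four-membered ring in which C7 is double-bonded to O2. The product is `CCC[C:9]1=[C:1](C)[O:10][C:7]2(CCC2)[O:2][C:3]1=[O:5]`, with a six-membered ring of C9, C1, O10, C7, O2 and C3. C7 is shared with the four-membered ring and now bears two oxygens and two ring methylene carbons.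

All barriers rest on electronic energies from B3LYP-D3(BJ)/def2-SVP; no structure was relaxed in a solvent model: each such model acts on the gas-phase geometries as they are; the zero of every barrier is the separated molecules. This step's barrier stands at 2.2 kcal/mol in the gas phase and at 5.4 kcal/mol in a conductor-like polarizable continuum model of acetonitrile, and the shift is +3.2 kcal/mol. In the class as counted, 86 steps, the shift of the barrier has +2.6 kcal/mol as its median and +1.2 kcal/mol to +3.4 kcal/mol as the span of eight in ten; this step is one of the counted; it lies within that span. As for a further step of this class, its barrier in the gas phase plus 2.6 kcal/mol stands for the one in the conductor-like model of acetonitrile; the margin on that is 1.4 kcal/mol, the span's greatest distance from the median; no error of a continuum model is in that margin, only the spread of the shift; the margin of this class is larger than half of its median shift (1.4 kcal/mol against 2.6 kcal/mol): in eight of ten counted steps the barrier shifts the same way, by +1.2 kcal/mol at one end and +3.4 kcal/mol at the other. For the step at hand, 2.2 kcal/mol plus 2.6 kcal/mol gives 4.8 kcal/mol; the calculation in the conductor-like model of acetonitrile gives 5.4 kcal/mol, a distance of 0.6 kcal/mol, inside the margin; the barrier in the gas phase, left as it is, lies 3.2 kcal/mol from the value computed in the conductor-like model of acetonitrile.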